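Which bonds between the labelled atoms are made, and which are lost, in `[N-:1]=[N+:9]=[O:4].C=CC(=O)OC[CH:7]=[CH2:8]>>C=CC(=O)OC[C@@H:7]1[N:1]=[N:9][O:4][CH2:8]1`? The step drawn here, read from left to right, is a 1,3-dipolar cycloaddition of nitrous oxide to an alkene. O4-C8 forms between the terminal oxygen of nitrous oxide and the terminal alkene carbon of allyl acrylate, and N1-C7 forms between the terminal nitrogen and the inner alkene carbon. No link between two atoms is gone. O4-N9 drops to a single bond, and C8-C7 drops to a single bond. On the left stand two molecules. Nitrous oxide is an open chain of three atoms, N1, N9 and O4, with a formal negative charge on N1 and a formal positive charge on N9. Allyl acrylate is an ester with an alkene at each end, and the reacting alkene is the allyl one. C8 is a methylene end with two hydrogens. C7 holds one hydrogen and is joined to a methylene group bonded to the ester oxygen. On the right stands one molecule, with a five-membered ring running C7, N1, N9, O4, C8 and carrying no formal charge. In it, C7 is a stereocentre, drawn as one configuration, and keeps that ester-bearing methylene group. Both levels are run on one set of geometries, from B3LYP-D3(BJ)/def2-SVP; the energies are electronic, in the gas phase; each reaction energy is taken between the separate, relaxed molecules of the two sides. At M06-2X/def2-TZVP this step's reaction energy is -10.1 kcal/mol; at ωB97M-V/def2-TZVP it is -11.8 kcal/mol, a shift of -1.7 kcal/mol. Among the 284 steps counted for this class, the shift has a median of -2.3 kcal/mol, eight of ten from -2.9 kcal/mol to -1.8 kcal/mol; among those counted, this step lies over that span. For a further step of this class, take 2.3 kcal/mol off its reaction energy at M06-2X/def2-TZVP to estimate the one at ωB97M-V/def2-TZVP, usually to within 0.6 kcal/mol, that span's farthest reach from its median; such a margin covers the move from one level to the other and says nothing of the error left at the second. On this step: -10.1 kcal/mol less 2.3 kcal/mol gives -12.4 kcal/mol, against -11.8 kcal/mol at ωB97M-V/def2-TZVP, a gap of 0.6 kcal/mol, inside the margin; taken over unchanged, the value at M06-2X/def2-TZVP would lie 1.7 kcal/mol from the one at ωB97M-V/def2-TZVP; a step beyond the span's end nearer the median can still lie inside the margin, which is the span's longer side.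

How often such an estimate holds was counted on some computed cases of the class; for further cases it may hold less often.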